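Start at the reactant end of the path, where every bond still stands as drawn on the left. The reaction as drawn is `COC[NH2+:3][BH3-:9].CC(C)(Cl)[CH:7]=[O:1]>>COC[NH:3][BH2:9].CC(C)(Cl)[CH2:7][OH:1]`.

The step drawn here, read from left to right, is a transfer of two hydrogens from an amine borane to a carbonyl group.

The first molecule is `COC[NH2+:3][BH3-:9]`. N3 carries H3, a second hydrogen, a methoxymethyl group and B9, and B9 carries H9 and two more hydrogens, with a formal plus on N3 and a formal minus on B9. The other molecule is `CC(C)(Cl)[CH:7]=[O:1]`. C7 is double-bonded to O1 and carries one hydrogen, and the carbon next to it bears a chlorine and two methyl groups.

Reading across the arrow, H3 leaves N3 and ends on O1, and H9 leaves B9 and ends on C7. So two bonds form, H3-O1 and H9-C7, and two break, H3-N3 and B9-H9. The nitrogen and the boron each give up one hydrogen, and the aldehyde takes one at each end of its double bond. C7-O1 drops to a single bond in `CC(C)(Cl)CO`. B9 stays joined to N3 in `BNCOC`, with both formal charges gone. What I want from the calculation is how these four bonds share the work, and where on the path the top of the climb comes.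

The charges are IAO charges and the bond orders are of Wiberg's kind, in the IAO basis. The setting, unless another is named: electronic energy, B3LYP-D3(BJ)/def2-SVP, the gas phase, with a barrier measured from the complex of the two partners.

The atoms to watch are H3 and H9, each with its old bond and its new one. The point at 24% of the stretch of the path in which the bonds change has an electronic energy at B3LYP-D3(BJ)/def2-SVP in the gas phase of 6.0 kcal/mol above the complex of the two partners, with 1.62 Å for H3-O1 (bond order 0.12), 1.75 Å for H9-C7 (0.16), 1.05 Å for H3-N3 (0.76), 1.25 Å for B9-H9 (0.79).

Where does the transition state lie? The transition state is reached at 43% of the stretch of the path in which the bonds change. Getting there costs a 7.1 kcal/mol barrier at B3LYP-D3(BJ)/def2-SVP in the gas phase, in electronic energy, above the complex of the two partners. Beside it stands a 10.1 kcal/mol barrier at ωB97M-V/def2-TZVP//B3LYP-D3(BJ)/def2-SVP in the gas phase, in electronic energy, above the complex of the two partners.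

How far have the four bonds come at that top? The four forming and breaking bonds have made 31% of their change in bond order at the transition state, on average: by that measure (under 40% early, over 60% late) it is early; where it lies on the way, in per cent of the stretch, is another measure. Which of the two new bonds has moved further there? H9-C7 is further along than H3-O1 at the transition state. And which of the two breaking bonds? At the transition state, B9-H9 is further along than H3-N3.

Do the two bonds to H3 change together or one after the other? Along the path H3-O1 and H3-N3 change together. H3-O1 has made half of its change by 52% of the stretch of the path in which the bonds change, and H3-N3 has made half of its change by 52% of that stretch. On the side of H9, H9-C7 has made half of its change by 47% of that stretch, and B9-H9 has made half of its change by 46% of that stretch. Along the path the bonds change in one stage.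

Now the atoms to look at are O1 and C7, where H3 and H9 arrive. The point at 76% of the stretch of the path in which the bonds change has an electronic energy at B3LYP-D3(BJ)/def2-SVP in the gas phase of 11.7 kcal/mol below the complex of the two partners, with 0.98 Å for H3-O1 (bond order 0.76), 1.11 Å for H9-C7 (0.83), 1.70 Å for H3-N3 (0.12), 1.75 Å for B9-H9 (0.11).

The path goes on beyond the point at 76% of that stretch: the energy there is still 8.7 kcal/mol above the minimum at the product end of the path. For the step as drawn, the calculation gives a reaction energy of -20.4 kcal/mol at B3LYP-D3(BJ)/def2-SVP in the gas phase, in electronic energy, between the minima at the two ends of the path.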